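`F[C:4]F.C[C:5](C)=[CH2:9]>>C[C:5]1(C)[C:4](F)(F)[CH2:9]1`

`F[C:4]F.C[C:5](Cl)=[CH2:9]>>C[C@@:5]1(Cl)[C:4](F)(F)[CH2:9]1`

Read from left to right, both reactions drawn here are of one class: each is an addition of a singlet carbene to an alkene (cyclopropanation).

Both the methyl member and the chloro member start from the same carbene, whose carbon C4 carries two fluorine atoms. In both members the alkene has a terminal methylene carbon, C9, double-bonded to C5, and C5 bears a methyl group. Two bonds form, C4-C9 and C4-C5, and C4 becomes joined to both alkene carbons. The C9-C5 bond drops to a single bond. The one group that differs is the other substituent on C5: a methyl group in the methyl member, a chlorine atom in the chloro member. This group sits directly on C5, an atom that gains a bond, and next to C9. Each product is a cyclopropane with two fluorine atoms on C4 and a methylene at C9. C5 carries two methyl groups in the product of the methyl member, and a methyl group and a chlorine atom in the product of the chloro member, where C5 is a stereocentre.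

Two barriers that lie 1.0 kcal/mol or less apart count as too close to call; one set of geometries, from B3LYP-D3(BJ)/def2-SVP, serves both levels; either member's barrier starts from the separated molecules; the numbers compared are electronic energies in the gas phase.

At M06-2X/def2-TZVP one finds a barrier of 3.7 kcal/mol for the methyl member and of 5.4 kcal/mol for the chloro member: the two lie 1.7 kcal/mol apart, and the methyl member has the lower barrier.

The methyl member's barrier stands at 6.2 kcal/mol and the chloro member's at 7.8 kcal/mol at ωB97M-V/def2-TZVP: the methyl member has the lower barrier, by 1.6 kcal/mol.

The methyl member's barrier moves by +2.5 kcal/mol from M06-2X/def2-TZVP to ωB97M-V/def2-TZVP, the chloro member's by +2.4 kcal/mol; with its sign, as the chloro member's barrier less the methyl member's, the gap reads +1.7 kcal/mol and then +1.6 kcal/mol: a move of 0.1 kcal/mol.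

With 104 pairs of 75 reactions of this class counted, the median size of a barrier's move is 2.3 kcal/mol, that of a gap's move 0.1 kcal/mol; 0.2 kcal/mol or less is the move of eight gaps in ten; of the 74 pairs whose gap is called at M06-2X/def2-TZVP, the order at ωB97M-V/def2-TZVP is the same in 69, the reverse in none and too close to call in 5; this pair is one of those counted.

Should a further pair of this class come up, the gap at ωB97M-V/def2-TZVP is estimated as the gap at M06-2X/def2-TZVP, plus or minus 0.2 kcal/mol in eight cases of ten; a single barrier is another matter: its median move, 2.3 kcal/mol, is at least twice the gap's, 0.1 kcal/mol; these numbers are on the change of level alone, not on how true either level is.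

Here the gap moves by 0.1 kcal/mol, which is within the allowance of 0.2 kcal/mol; the order of the two holds, with the methyl member the lower at M06-2X/def2-TZVP as at ωB97M-V/def2-TZVP.

How often such an estimate holds was counted on some computed cases of the class; for further cases it may hold less often.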